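`C[C:7](=[O:1])[N:4](c1ccccc1Cl)[SiH3:5]>>C/[C:7]([O:1][SiH3:5])=[N:4]\c1ccccc1Cl`

`C[C:7](=[O:1])[N:4](c1cccc(F)c1)[SiH3:5]>>C/[C:7]([O:1][SiH3:5])=[N:4]\c1cccc(F)c1`

Read from left to right, both reactions drawn here are of one class: each is a 1,3-shift of a silyl group from nitrogen to oxygen.

The single change between the two structures is the aryl group on N4: a 2-chlorophenyl ring in the 2-chlorophenyl member and a 3-fluorophenyl ring in the 3-fluorophenyl member. In the 2-chlorophenyl member, the chlorine stands on the ring carbon next to the one bonded to N4. In the 3-fluorophenyl member, a single ring carbon separates the carbon bearing fluorine from the one bonded to N4. Each reactant is an acetamide: C7 bears a methyl group, a double bond to O1 and a single bond to N4, and N4 also carries the aryl ring and the silyl group, whose silicon is Si5. In both reactions, Si5-O1 forms and Si5-N4 breaks. In the same step, N4-C7 rises to a double bond and C7-O1 drops to a single bond. Each aryl ring sits directly on N4, an atom that loses its bond to Si5, and no bond of the ring changes as drawn. The products are silyl imidates, in which O1 carries the silyl group and N4 keeps its aryl ring.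

The two barriers have the same kind of zero: the reactant at its lowest located minimum; the barriers are given in electronic energy, in the gas phase; gaps of 1.0 kcal/mol or less are left uncalled; no structure is optimised anew for either level: the geometries are those of B3LYP-D3(BJ)/def2-SVP.

The 2-chlorophenyl member comes to a barrier of 13.5 kcal/mol at B3LYP-D3(BJ)/def2-SVP, the 3-fluorophenyl member to one of 12.2 kcal/mol: the two lie 1.3 kcal/mol apart, and the 3-fluorophenyl member has the lower barrier.

At ωB97M-V/def2-TZVP, the 2-chlorophenyl member has a barrier of 11.1 kcal/mol and the 3-fluorophenyl member one of 10.6 kcal/mol; at 0.5 kcal/mol apart the two are too close to call.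

The change from B3LYP-D3(BJ)/def2-SVP to ωB97M-V/def2-TZVP moves the 2-chlorophenyl member's barrier by -2.4 kcal/mol and the 3-fluorophenyl member's by -1.6 kcal/mol; the gap between the two, counted as the 3-fluorophenyl member's barrier less the 2-chlorophenyl member's, changes from -1.3 kcal/mol to -0.5 kcal/mol, by 0.8 kcal/mol.

Across 244 counted pairs of 171 reactions in this class, the sizes of the moves have these medians: 2.1 kcal/mol for a barrier, 0.4 kcal/mol for a gap; for eight of ten gaps the move is 0.8 kcal/mol or less; among the 162 pairs with a called gap at B3LYP-D3(BJ)/def2-SVP the order is the same at ωB97M-V/def2-TZVP for 134, the other way round for none and too close to call for 28; this pair is among those counted.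

Should a further pair of this class come up, the gap at B3LYP-D3(BJ)/def2-SVP stands for the gap at ωB97M-V/def2-TZVP, give or take 0.8 kcal/mol in eight cases of ten; a barrier by itself moves by 2.1 kcal/mol in the median, at least twice as far as a gap (0.4 kcal/mol); the 0.8 kcal/mol comes from the spread of the gaps' moves and says nothing of the error of either level.

Worked on this pair: a move of 0.8 kcal/mol, within the allowance of 0.8 kcal/mol; and the order that is called at B3LYP-D3(BJ)/def2-SVP cannot be called at ωB97M-V/def2-TZVP.

How often such an estimate holds was counted on some computed cases of the class; for further cases it may hold less often.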